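Which bonds have to be made and broken in the step `C[B:7](C)[C@H:2]1[CH:4]=[CH:3][CH:5]=[C:9]1c1cc(F)cc(F)c1>>C[B:7](C)[C@@H:4]1[CH:2]=[C:9](c2cc(F)cc(F)c2)[CH:5]=[CH:3]1`? The step drawn here, read from left to right, is a [1,5]-sigmatropic shift of a boryl group around a cyclopentadiene ring. The bond B7-C4 forms and the bond B7-C2 breaks, and no other bond forms or breaks. In the same step four ring bonds change order as drawn: C2-C9 rises to a double bond, C3-C5 rises to a double bond, C4-C3 drops to a single bond and C5-C9 drops to a single bond. The reactant has a five-membered carbon ring, running C2, C4, C3, C5, C9 and back to C2, with its two double bonds between C4 and C3 and between C5 and C9. C2 is the one saturated ring atom. It bears a hydrogen atom and the boron atom B7, and it is a stereocentre as drawn. B7 carries two methyl groups besides C2, which gives it three bonds in all. C2 has two ring neighbours. C9 bears no hydrogen atom; it carries an aryl ring with a fluorine atom at each of the two meta positions. C4 bears a hydrogen atom, as do C3 and C5. The product is again a cyclopentadiene, with C4 as its saturated ring atom and stereocentre, bearing a hydrogen atom and the dimethylboryl group. C9 keeps the aryl ring, and C2 now lies between C9 and the boron-bearing carbon. Both barriers are electronic energies in the gas phase, counted from the reactant at its lowest located minimum, on geometries from B3LYP-D3(BJ)/def2-SVP. Between B3LYP/def2-SVP and B3LYP-D3(BJ)/def2-SVP this step's barrier moves by +0.7 kcal/mol: from 4.5 kcal/mol to 5.2 kcal/mol. Its class, 38 steps computed alike, has a median of +0.1 kcal/mol for that change, with eight of ten from -0.9 kcal/mol to +0.8 kcal/mol: this step lies inside that span. The class's median move, +0.1 kcal/mol, is small: what counts on a next step of this class computed alike is the allowance: the barrier at B3LYP/def2-SVP with the median added came within 1.0 kcal/mol of the barrier at B3LYP-D3(BJ)/def2-SVP in eight of ten or more of these steps. On this step itself 4.5 kcal/mol with the median added gives 4.6 kcal/mol, 0.6 kcal/mol from the 5.2 kcal/mol at B3LYP-D3(BJ)/def2-SVP: within that allowance; with nothing added the two barriers lie 0.7 kcal/mol apart; this step is itself among the 38 steps counted.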